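Look at what is drawn, class: `C=C/[CH:7]=[N+:5](/C)[O-:4].C[C:3](C)=[CH:8]C(F)(F)F>>C=C[C@@H:7]1[N:5](C)[O:4][C@H:8](C(F)(F)F)[C:3]1(C)C`. What sits on the reacting atoms? C7 carries a vinyl group and a hydrogen, N5 a methyl group, C3 two methyl groups, and C8 a hydrogen and a trifluoromethyl group. Two bonds form, C7-C3 and O4-C8, and a ring of five atoms closes. C7-N5 drops to a single bond, and C3-C8 drops to a single bond as well.

Now make the one change. Replace the group on C8 and you have the partner of the cyanomethyl member, `C[C:3](C)=[CH:8]CC#N`. Where does the change sit? On C8 itself, one end of O4-C8, a bond that forms. In the cyanomethyl member a methylene stands between C8 and the cyano group, while the trifluoromethyl carbon is bonded straight to C8.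

What might one expect from the structures alone? The forecaster reasoned that a trifluoromethyl group directly on C8 would pull electron density out of the double bond. It thought that this pull would strengthen the main orbital interaction with the dipole. The forecaster expected a cyanomethyl group to withdraw only weakly through its methylene. The forecaster concluded that the trifluoromethyl member would have the lower barrier, and it guessed a size for the gap.

Unless something else is named, an energy here is an electronic energy at ωB97M-V/def2-TZVP on geometries from B3LYP-D3(BJ)/def2-SVP in the gas phase and a barrier is counted from the separated molecules. The blind forecast that the trifluoromethyl member would have the lower barrier does not hold: the barrier in electronic energy above the separated molecules at ωB97M-V/def2-TZVP//B3LYP-D3(BJ)/def2-SVP in the gas phase for the trifluoromethyl member, 19.3 kcal/mol, is higher than that for the cyanomethyl member, 17.4 kcal/mol. On the size of the gap, the blind forecast of 1.5 kcal/mol for the gap by which the trifluoromethyl member would lie below the other, both barriers taken in electronic energy above the separated molecules at ωB97M-V/def2-TZVP//B3LYP-D3(BJ)/def2-SVP in the gas phase, came out 3.4 kcal/mol too large. How far apart do the two members stand? The barrier in electronic energy above the separated molecules at ωB97M-V/def2-TZVP//B3LYP-D3(BJ)/def2-SVP in the gas phase of the cyanomethyl member lies 1.9 kcal/mol below that of the trifluoromethyl member.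

Now to the transition states. The charges are IAO charges and the bond orders are of Wiberg's kind, in the IAO basis, at B3LYP-D3(BJ)/def2-SVP. Begin at the bond that C8 receives: the two members are about the same in the O4-C8 distance, the charge on C7 and the charge on C3, all at the transition state. At the other new bond, C7-C3 at the transition state of the trifluoromethyl member, 2.16 Å, is shorter than that bond at the transition state of the cyanomethyl member, 2.20 Å. What charge sits on each end of O4-C8? The charge on C8 at the transition state of the trifluoromethyl member, -0.13 e, is more negative than that at the transition state of the cyanomethyl member, -0.05 e, and the charge on O4 at the transition state of the cyanomethyl member, -0.42 e, is more negative than that at the transition state of the trifluoromethyl member, -0.39 e.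

How evenly do the two new bonds form? At the transition state of the trifluoromethyl member, C7-C3 and O4-C8 are about equally far along, and O4-C8 and C7-C3 are about equally far along at the transition state of the cyanomethyl member. And where on the path does the saddle point stand? The transition state is central in both members.

Where does the step end? The reaction energy in electronic energy between the separate, relaxed molecules of the two sides at ωB97M-V/def2-TZVP//B3LYP-D3(BJ)/def2-SVP in the gas phase for the trifluoromethyl member, -27.9 kcal/mol, is higher than that for the cyanomethyl member, -31.2 kcal/mol. And the barriers from the method behind the geometries? The barrier in electronic energy above the separated molecules at B3LYP-D3(BJ)/def2-SVP in the gas phase for the trifluoromethyl member, 14.1 kcal/mol, is higher than that for the cyanomethyl member, 12.8 kcal/mol.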